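Let us look at what sits on the atoms that react. In `N#C[C:3]1=[CH:4]C[CH:9]=[CH:2]1` a cyano group stands on C3, the ring neighbour of C4, while C2 carries a hydrogen and lies between C3 and C9. That ring has five atoms, and one of them is a methylene carbon between C4 and C9. In `CN(C)C(=O)[C:8]#[CH:7]` the dimethylamide group stands on C8, and C7 is the alkyne carbon that carries a hydrogen. Written out on the board, the step reads `N#C[C:3]1=[CH:4]C[CH:9]=[CH:2]1.CN(C)C(=O)[C:8]#[CH:7]>>CN(C)C(=O)[C:8]1=[CH:7][C@@H:9]2C[C@H:4]1[C:3](C#N)=[CH:2]2`.

The step drawn here, read from left to right, is a Diels-Alder reaction with an alkyne as the dienophile. Turning an acyl group about its bond to the alkyne carbon can give more than one saddle point, and only one of them is given here, so its barrier is not shown to be the lowest; a check of eight reactions of amide, aldehyde, trifluoromethyl ketone and diester alkynes (b3lyp-d3bj with def2-svp, up to five starts each) found two to four, the two lowest about the same in height on six, close on two.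

We can read the changes off the drawing. C4-C8 forms and C9-C7 forms, so two new bonds join the partners. C3-C2 rises to a double bond, while C4-C3 and C2-C9 drop to single bonds. C8-C7 goes from a triple bond to a double bond. The methylene carbon now bridges C4 and C9. At the transition state the reacting atoms form a ring of six atoms.

What should we look for before any number? The forecaster reasoned that the dimethylamide group on C8 would lower the empty orbital of the alkyne, and that the nitrogen lone pair would weaken this by pushing back into the carbonyl. The forecaster thought that the cyano group on C3 would draw density from the diene and dampen its reactivity. An alkyne should be a poorer partner than the matching alkene, since its linear triple bond would have to bend. The forecaster judged that the ring would help by locking the diene in its reactive shape, and that the cost of reaching the cyclic arrangement would stay small. The forecaster concluded that these effects would partly cancel. For the overall energy, one would expect two strong sigma bonds to replace two weaker pi bonds. The forecaster reasoned that the bridged product and the lost conjugation of alkyne and carbonyl would give some of that back, but was mistaken to count the conjugation as lost, since the carbonyl stays conjugated with the C8-C7 double bond in the product. The forecaster concluded that the reaction should still release energy.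

Now we fix our terms: energies are given in electronic energy at ωB97M-V/def2-TZVP//B3LYP-D3(BJ)/def2-SVP in the gas phase and a barrier is counted from the separated molecules, unless something else is named. The calculation finds a barrier of 14.4 kcal/mol in electronic energy above the separated molecules at ωB97M-V/def2-TZVP//B3LYP-D3(BJ)/def2-SVP in the gas phase. As to the height of the climb, the blind forecast of 21.0 kcal/mol for the barrier in electronic energy above the separated molecules at ωB97M-V/def2-TZVP//B3LYP-D3(BJ)/def2-SVP in the gas phase lies 6.6 kcal/mol over the calculated value.

Let us walk through the kinds of energy for this same saddle point. Zero-point energy brings us to a barrier of 15.9 kcal/mol in electronic energy with zero-point energy above the separated molecules at ωB97M-V/def2-TZVP//B3LYP-D3(BJ)/def2-SVP in the gas phase. Enthalpy stands at a barrier of 15.3 kcal/mol in enthalpy above the separated molecules at ωB97M-V/def2-TZVP//B3LYP-D3(BJ)/def2-SVP in the gas phase. With free energy we reach a barrier of 28.9 kcal/mol in free energy (harmonic, 1 atm) above the separated molecules at ωB97M-V/def2-TZVP//B3LYP-D3(BJ)/def2-SVP in the gas phase. The low-mode treatment gives a barrier of 29.8 kcal/mol in free energy (low modes after Grimme, 1 atm) above the separated molecules at ωB97M-V/def2-TZVP//B3LYP-D3(BJ)/def2-SVP in the gas phase.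

The standard state of a free energy for dissolved species fixes each species at unit molar concentration, in place of a fixed gas pressure. On that footing we write a barrier of 27.0 kcal/mol in free energy (harmonic, 1 M) above the separated molecules at ωB97M-V/def2-TZVP//B3LYP-D3(BJ)/def2-SVP in the gas phase. The low-mode version of it is a barrier of 27.9 kcal/mol in free energy (low modes after Grimme, 1 M) above the separated molecules at ωB97M-V/def2-TZVP//B3LYP-D3(BJ)/def2-SVP in the gas phase.

Now we move the zero of the count. The two partners can also start from the complex that they form at the reactant end of the path. From there the calculation has a barrier of 23.0 kcal/mol in electronic energy above the complex of the two partners at ωB97M-V/def2-TZVP//B3LYP-D3(BJ)/def2-SVP in the gas phase. The same zero with the low-mode treatment gives a barrier of 24.8 kcal/mol in free energy (low modes after Grimme, 1 atm) above the complex of the two partners at ωB97M-V/def2-TZVP//B3LYP-D3(BJ)/def2-SVP in the gas phase.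

How far apart do the two zeros lie? Counted from the complex of the two partners the barrier in electronic energy at B3LYP-D3(BJ)/def2-SVP in the gas phase is 11.0 kcal/mol higher than counted from the separated molecules. One caution: in a basis of this size each partner borrows the other's basis functions once the two are close, which lowers the complex and the transition state by a few kcal/mol against the separated molecules (basis-set superposition).

Where does the step lead? The path ends with a reaction energy of -29.1 kcal/mol in electronic energy between the minima at the two ends of the path at ωB97M-V/def2-TZVP//B3LYP-D3(BJ)/def2-SVP in the gas phase. The geometry method has a reaction energy of -27.1 kcal/mol in electronic energy between the minima at the two ends of the path at B3LYP-D3(BJ)/def2-SVP in the gas phase. The two sides show a reaction energy of -37.9 kcal/mol in electronic energy between the separate, relaxed molecules of the two sides at ωB97M-V/def2-TZVP//B3LYP-D3(BJ)/def2-SVP in the gas phase. The blind forecast of -36.0 kcal/mol for the reaction energy in electronic energy between the separate, relaxed molecules of the two sides at ωB97M-V/def2-TZVP//B3LYP-D3(BJ)/def2-SVP in the gas phase lies 1.9 kcal/mol over the calculated value and counts as a hit.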